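`C[C:2](C)([N:6]=O)[CH2:1][CH3:4]`

Three bonds carry this step. C4-N6 forms, while C1-C4 breaks and C2-N6 breaks. The starting material is `C[C:2](C)([N:6]=O)[CH2:1][CH3:4]`, a tertiary nitroso compound. C2 holds two methyl groups, the nitroso nitrogen N6 and the methylene carbon C1, and C1 in turn holds the methyl carbon C4. The products are `C[C:2](C)=[CH2:1]` and `O=[N:6][CH3:4]`. Reading the drawings, the methyl group C4 leaves C1 and ends up on N6, the nitroso group leaves C2, and C2-C1 rises to a double bond. At the saddle point the reacting atoms C1, C2, N6 and C4 form a ring of four atoms.

A synthetic chemist looking at this asks plain things. How high is the climb for passing a methyl group from carbon to nitrogen through such a ring? What does the fragmentation cost between the two ends of the path? And how does the figure differ when the same structures are evaluated at another level?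

The saddle point and the minima on both sides of it were optimised once, and every other level is a single point on those structures. A word on conventions is needed here: what follows is electronic energy at B3LYP-D3(BJ)/def2-SVP in the gas phase wherever nothing else is named, with each barrier counted from the minimum at the reactant end of the path.

At the level of the optimisation itself, the search for the saddle point yields a barrier in electronic energy above the minimum at the reactant end of the path at B3LYP-D3(BJ)/def2-SVP in the gas phase that comes to 66.5 kcal/mol. For the fragmentation as a whole it yields a reaction energy in electronic energy between the minima at the two ends of the path at B3LYP-D3(BJ)/def2-SVP in the gas phase that comes to 22.2 kcal/mol.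

Next the dispersion term is left out, with everything else kept. The result is a barrier in electronic energy above the minimum at the reactant end of the path at B3LYP/def2-SVP//B3LYP-D3(BJ)/def2-SVP in the gas phase that comes to 66.7 kcal/mol. On the size of that effect, at B3LYP-D3(BJ)/def2-SVP, in electronic energy, the D3(BJ) dispersion term moves the barrier, counted from the minimum at the reactant end of the path, by 0.2 kcal/mol, which counts as about the same. The accompanying figure for the two ends is a reaction energy in electronic energy between the minima at the two ends of the path at B3LYP/def2-SVP//B3LYP-D3(BJ)/def2-SVP in the gas phase that comes to 19.9 kcal/mol.

Two levels are still to be looked at. The single points give a barrier in electronic energy above the minimum at the reactant end of the path at M06-2X/def2-TZVP//B3LYP-D3(BJ)/def2-SVP in the gas phase that comes to 75.0 kcal/mol. As a shift, set against B3LYP-D3(BJ)/def2-SVP, M06-2X/def2-TZVP//B3LYP-D3(BJ)/def2-SVP raises the barrier, counted from the minimum at the reactant end of the path, by 8.5 kcal/mol, both in electronic energy in the gas phase. Beside it stands a reaction energy in electronic energy between the minima at the two ends of the path at M06-2X/def2-TZVP//B3LYP-D3(BJ)/def2-SVP in the gas phase that comes to 23.2 kcal/mol.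

The remaining level comes out with a barrier in electronic energy above the minimum at the reactant end of the path at ωB97M-V/def2-TZVP//B3LYP-D3(BJ)/def2-SVP in the gas phase that comes to 75.2 kcal/mol. With it goes a reaction energy in electronic energy between the minima at the two ends of the path at ωB97M-V/def2-TZVP//B3LYP-D3(BJ)/def2-SVP in the gas phase that comes to 23.1 kcal/mol. As for its shift, set against B3LYP-D3(BJ)/def2-SVP, ωB97M-V/def2-TZVP//B3LYP-D3(BJ)/def2-SVP raises the barrier, counted from the minimum at the reactant end of the path, by 8.7 kcal/mol, both in electronic energy in the gas phase.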